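`O=[C:4]=[CH:2]F.COC(OC)[CH:9]=[O:3]`

Two bonds have to form in this step, C2-C9 and C4-O3, and two drawn double bonds give way to them: C2-C4 drops to a single bond and C9-O3 drops to a single bond. The reactants are `O=[C:4]=[CH:2]F` and `COC(OC)[CH:9]=[O:3]`. In the first, C2 carries fluorine and one hydrogen, and C4 stands between C2 and an oxygen, with a double bond on each side. In the second, C9 is the aldehyde carbon, double-bonded to O3 and attached to a carbon that bears two methoxy groups. The product is `COC(OC)[C@@H:9]1[C@@H:2](F)[C:4](=O)[O:3]1`. Its four-membered ring runs C9, C2, C4, O3 and back to C9, so the aldehyde oxygen ends up as the ring oxygen of a lactone, and C4 keeps its own oxygen as the carbonyl group. Fluorine stays on C2, and the carbon with the two methoxy groups stays on C9.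

The saddle point of this step and the minima on both sides were optimised at B3LYP-D3(BJ)/def2-SVP in the gas phase; every other level here is a single point on those geometries. How high is the barrier at the geometry's own level? How far does that number differ at the other levels? The level is B3LYP-D3(BJ)/def2-SVP in the gas phase and the energies are given in electronic energy, unless something else is named; a barrier is counted from the separated molecules.

The single points come in turn. In electronic energy in the gas phase, the change from B3LYP-D3(BJ)/def2-SVP to PBE0-D3(BJ)/def2-SVP//B3LYP-D3(BJ)/def2-SVP lowers the barrier, counted from the separated molecules, by 1.4 kcal/mol. Then, in electronic energy in the gas phase, the change from B3LYP-D3(BJ)/def2-SVP to ωB97M-V/def2-TZVP//B3LYP-D3(BJ)/def2-SVP raises the barrier, counted from the separated molecules, by 4.9 kcal/mol. For the remaining single point, in electronic energy in the gas phase, the change from B3LYP-D3(BJ)/def2-SVP to M06-2X/6-31G(d)//B3LYP-D3(BJ)/def2-SVP raises the barrier, counted from the separated molecules, by 3.7 kcal/mol.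

Now the barriers themselves, in the same order of levels. The calculation finds a 7.2 kcal/mol barrier in electronic energy above the separated molecules at B3LYP-D3(BJ)/def2-SVP in the gas phase. The first single point carries a 5.8 kcal/mol barrier in electronic energy above the separated molecules at PBE0-D3(BJ)/def2-SVP//B3LYP-D3(BJ)/def2-SVP in the gas phase. The second carries a 12.1 kcal/mol barrier in electronic energy above the separated molecules at ωB97M-V/def2-TZVP//B3LYP-D3(BJ)/def2-SVP in the gas phase. The third carries a 10.9 kcal/mol barrier in electronic energy above the separated molecules at M06-2X/6-31G(d)//B3LYP-D3(BJ)/def2-SVP in the gas phase.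

What separates the two sides of the reaction once the ring is closed? The levels are taken in the same order again. The geometry's own level has a -48.6 kcal/mol reaction energy in electronic energy between the separate, relaxed molecules of the two sides at B3LYP-D3(BJ)/def2-SVP in the gas phase. The first single point has a -56.8 kcal/mol reaction energy in electronic energy between the separate, relaxed molecules of the two sides at PBE0-D3(BJ)/def2-SVP//B3LYP-D3(BJ)/def2-SVP in the gas phase. The second has a -49.1 kcal/mol reaction energy in electronic energy between the separate, relaxed molecules of the two sides at ωB97M-V/def2-TZVP//B3LYP-D3(BJ)/def2-SVP in the gas phase. The third has a -53.4 kcal/mol reaction energy in electronic energy between the separate, relaxed molecules of the two sides at M06-2X/6-31G(d)//B3LYP-D3(BJ)/def2-SVP in the gas phase.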